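Bonds form and break on palladium in this step: `[Pd+:6]<-1<-2(<-[CH2:3]=[CH:1]2C#N)([c:4]2csc(c2Cl)S(=O)(Nc2nccnc2OC)=O)<-[P:2](C)(CCC[P:5]1(C)C)C>>[Pd+:6]<-12<-3(<-[cH]4sc(S(Nc5nccnc5OC)(=O)=O)c([c:4]43[CH2:3][C@@H:1]2C#N)Cl)<-[P:5](C)(C)CCC[P:2]1(C)C`. As drawn, C4-C3 forms, Pd6-C3 breaks and Pd6-C4 loosens, while C1-C3 drops from a double to a single bond and Pd6-C1 becomes a σ bond. The step is the shift of an aryl carbon from cationic palladium to a bound alkene. Arrows mark atoms through which ligands lend electrons to the metal, and neighbouring carbons with arrows are held side-on as one unit. OrbMol v2 (a neural network potential) gave both energies and geometries. Palladium holds a thiophene ring through C4. That ring carries a chlorine on the carbon beside C4, and next along sits a sulfonamide whose nitrogen bears a methoxypyrazine ring. The alkene is C1-C3, with a nitrile on C1. The ligands of Pd6 at the start include bis(dimethylphosphino)propane, and the complex carries a single positive charge in all, and no counterion was included. A propane chain links P2 and P5, and each phosphorus carries methyl groups. The drawing leaves several questions open. Which carbon sits opposite which phosphorus on the metal, and does that arrangement reorganise after the step? On Pd6, C4 lies opposite P5 at the start and C1 opposite P2 at the end, and no rearranged form was examined. How does the alkene lie before the step? At the start the alkene already lies near the plane of the other ligands, and the cost of turning it from an upright form is not counted. What holds the migrated ring at the end? At the end the ring that moved is held side-on by Pd6, through C4 and a neighbouring carbon, drawn as two arrows. How far has the new carbon bond advanced at the saddle point? At the transition state C4-C3 comes to 2.06 Å; it is 2.63 Å in the reactant form and 1.51 Å in the product form. What happens to the bonds from the metal to the migrating carbon and the alkene? In the reactant form Pd6-C4 is 2.06 Å, at the saddle point 2.12 Å. Pd6-C3 is 2.39 Å in the reactant form, 2.39 Å in the transition state and 2.70 Å in the product form. Pd6-C1 passes from 2.16 Å in the transition structure to 2.09 Å in the product form. C1-C3 is 1.36 Å in the reactant form, 1.42 Å at the transition state and 1.53 Å in the product form. How do the phosphorus atoms respond? Pd6-P5 moves from 2.37 Å through 2.30 Å at the saddle point to 2.26 Å, and in the reactant form Pd6-P2 is 2.28 Å, at the transition state 2.32 Å, in the product form 2.37 Å. OrbMol v2 imitates ωB97M-V/def2-TZVPD, and a small network taught at this level on like steps corrected its electronic energies. The angle P5-Pd6-P2 is 91° in the reactant form, 90° at the saddle and 93° in the product form. Barriers are counted from the first minimum, as gas-phase electronic energy, except where stated. The step carries a 5.3 kcal/mol barrier in electronic energy. A single starting conformer underlies the barrier. Counted from the start, the final form is 22.4 kcal/mol lower in electronic energy. The profile also holds a return barrier of 27.7 kcal/mol in electronic energy. The correction enters the electronic energy only, and the thermal terms are the potential's own. The thermal treatment gives a free energy barrier of 5.9 kcal/mol at 298 K and one atmosphere (Grimme's treatment of low modes). In free energy at 298 K, end minus start is -20.4 kcal/mol.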